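`C[C:3](O)=[N+:4]=[N-:1].N=[C:5]=[CH2:7]`

In one reactant, C3 carries a methyl group and a hydroxyl group and is double-bonded to N4, the nitrogen with the positive charge; N4 is double-bonded in turn to N1, the end nitrogen with the negative charge. N1 carries no group at all. In the other reactant, C5 stands in the middle of a short chain: it is double-bonded on one side to C7, a methylene end, and on the other to a nitrogen that bears one hydrogen. Drawn out with labels, the reaction is `C[C:3](O)=[N+:4]=[N-:1].N=[C:5]=[CH2:7]>>[H]/N=[C:5]1\[N:1]=[N:4][C:3](C)(O)[CH2:7]1`.

Reading across the arrow, two bonds form, C5-N1 and C3-C7, and they tie the two molecules to each other at both ends. The product as drawn holds a five-membered ring. C7-C5 drops to a single bond, and C3-N4 drops to a single bond as well. C3 keeps its methyl and hydroxyl groups and now has four single bonds. C7 becomes the ring methylene between C3 and C5. C5 keeps its nitrogen with the hydrogen, which stands outside the ring and is still double-bonded. The two formal charges of the one reactant are gone in the product as drawn.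

Open from the drawing alone are three questions: how high is the barrier, where does the transition state lie, and how do the two new bonds share the path? Unless something else is named, an energy here is an electronic energy at B3LYP-D3(BJ)/def2-SVP in the gas phase, and a barrier is counted from the complex of the two partners. The charges are IAO charges and the bond orders are of Wiberg's kind, in the IAO basis.

Take C5 and N1, and C3 and C7, the atom pairs of the two new bonds: at 2% of the stretch of the path in which the bonds change the electronic energy at B3LYP-D3(BJ)/def2-SVP in the gas phase is 15.3 kcal/mol above the complex of the two partners, with C5-N1 at 2.62 Å (bond order 0.06), C3-C7 at 2.61 Å (0.06).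

How high is the barrier? The calculation has a 19.3 kcal/mol barrier in electronic energy above the complex of the two partners at B3LYP-D3(BJ)/def2-SVP in the gas phase. Beside it stands an 18.7 kcal/mol barrier in electronic energy above the complex of the two partners at ωB97M-V/def2-TZVP//B3LYP-D3(BJ)/def2-SVP in the gas phase.

Where does the transition state lie? The transition state comes at 25% of the stretch of the path in which the bonds change, and judged by how far the bond changes have come, the transition state is early.

How many stages does the path have? The path has a single stage.

Where on that stretch are C3-C7 and C5-N1 half changed? C3-C7 is half changed at 42% of the stretch of the path in which the bonds change, and C5-N1 is half changed at 53% of that stretch.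

For the same atom pairs, C5 with N1 and C3 with C7, at 75% of the stretch of the path in which the bonds change the electronic energy at B3LYP-D3(BJ)/def2-SVP in the gas phase is 12.2 kcal/mol below the complex of the two partners, with C5-N1 at 1.83 Å (bond order 0.71), C3-C7 at 1.82 Å (0.84).

The point at 75% of that stretch is not the path's end: its energy stands 27.9 kcal/mol above the minimum at the product end of the path. The reaction as a whole comes out with a -40.1 kcal/mol reaction energy in electronic energy between the minima at the two ends of the path at B3LYP-D3(BJ)/def2-SVP in the gas phase.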